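The reactant `[CH3:6][c:8]1[cH:4][nH][n:1][n:9]1` is a five-membered ring of three nitrogen atoms and two carbon atoms. C8 carries a methyl group, whose carbon is C6 and one of whose hydrogens is H6. Within the ring C8 is bonded to N9 on one side and to C4, which bears a hydrogen, on the other. N9 is bonded to N1, and the remaining ring nitrogen carries a hydrogen of its own.

What has to change to reach `[CH2:6]=[C:8]1[CH+:4]N[N-:1][NH:9]1`? H6 leaves the methyl carbon and ends on the neighbouring ring nitrogen: C6-H6 breaks and N9-H6 forms. C6-C8 rises to a double bond, which leaves a methylene end outside the ring. As drawn, the product has a positive formal charge on C4 and a negative one on N1. With labels the step is `[nH]1[n:1][n:9][c:8]([CH3:6])[cH:4]1>>N1[N-:1][NH:9][C:8](=[CH2:6])[CH+:4]1`.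

At which level were the structures found? The saddle point and the minima on both sides of it were optimised at B3LYP-D3(BJ)/def2-SVP; each further level is a single point on those geometries. For the energies, what follows is electronic energy at B3LYP-D3(BJ)/def2-SVP in the gas phase wherever nothing else is named, with each barrier counted from the minimum at the reactant end of the path.

How does the barrier of this step differ when the dispersion term is left out? For this saddle point, at B3LYP-D3(BJ)/def2-SVP, in electronic energy, the D3(BJ) dispersion term moves the barrier, counted from the minimum at the reactant end of the path, by 0.3 kcal/mol, which counts as about the same.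

What does going to the third level do? Here, in electronic energy in the gas phase, the change from B3LYP-D3(BJ)/def2-SVP to ωB97M-V/def2-TZVP//B3LYP-D3(BJ)/def2-SVP raises the barrier, counted from the minimum at the reactant end of the path, by 1.9 kcal/mol.

How high, then, is the barrier at each of the three levels? In the calculation, on the geometries optimised at B3LYP-D3(BJ)/def2-SVP, the saddle point's and those of the minima on both sides, the barrier in electronic energy above the minimum at the reactant end of the path in the gas phase comes to 81.9 kcal/mol at B3LYP-D3(BJ)/def2-SVP, 82.2 kcal/mol at B3LYP/def2-SVP and 83.7 kcal/mol at ωB97M-V/def2-TZVP.

And what separates the two ends of the path? At the geometry's own level the calculation finds a 41.2 kcal/mol reaction energy in electronic energy between the minima at the two ends of the path at B3LYP-D3(BJ)/def2-SVP in the gas phase. Next comes a 41.5 kcal/mol reaction energy in electronic energy between the minima at the two ends of the path at B3LYP/def2-SVP//B3LYP-D3(BJ)/def2-SVP in the gas phase. The third single point yields a 46.8 kcal/mol reaction energy in electronic energy between the minima at the two ends of the path at ωB97M-V/def2-TZVP//B3LYP-D3(BJ)/def2-SVP in the gas phase.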